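Let's start with what sits on the reacting atoms. In `CC(=O)[CH:6]=[N+:1]=[N-:2]` the carbon C6 carries an acetyl group and one hydrogen, and it is bonded to N1, with N2 at the end of the chain. In `CCOC(=O)[C:9]#[CH:3]` the triple bond C9-C3 has the ethyl ester group on C9 and a hydrogen on C3.

The product we have drawn is `CCOC(=O)[C:9]1=[CH:3][N:2]=[N:1][C@@H:6]1C(C)=O`. Two bonds form, C6-C9 and N2-C3, and a ring of five atoms closes. C6 keeps its acetyl group and C9 keeps its ester group. C6-N1 drops to a single bond, and C9-C3 is drawn as a double bond in the product.

The step drawn here, read from left to right, is a 1,3-dipolar cycloaddition of a diazo compound to an alkyne.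

We have one set of structures, the saddle point and the minima on both sides, all optimised at B3LYP-D3(BJ)/def2-SVP. How high does that saddle point stand, and how far does the number differ from level to level?

Unless something else is named, barriers are counted from the separated molecules and given in electronic energy, in the gas phase, at B3LYP-D3(BJ)/def2-SVP. The geometry's own level gives a 9.6 kcal/mol barrier in electronic energy above the separated molecules at B3LYP-D3(BJ)/def2-SVP in the gas phase. Now we take single points on those structures. Changing the basis set alone, we arrive at a 13.8 kcal/mol barrier in electronic energy above the separated molecules at B3LYP-D3(BJ)/def2-TZVP//B3LYP-D3(BJ)/def2-SVP in the gas phase. Keeping that basis set, another functional yields a 16.5 kcal/mol barrier in electronic energy above the separated molecules at M06-2X/def2-TZVP//B3LYP-D3(BJ)/def2-SVP in the gas phase. Back on the original basis set, the third single point comes to an 8.8 kcal/mol barrier in electronic energy above the separated molecules at PBE0-D3(BJ)/def2-SVP//B3LYP-D3(BJ)/def2-SVP in the gas phase.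

Now the other end of the path, the product against the two reactants. The geometry's own level has a -51.7 kcal/mol reaction energy in electronic energy between the separate, relaxed molecules of the two sides at B3LYP-D3(BJ)/def2-SVP in the gas phase. The first single point has a -44.7 kcal/mol reaction energy in electronic energy between the separate, relaxed molecules of the two sides at B3LYP-D3(BJ)/def2-TZVP//B3LYP-D3(BJ)/def2-SVP in the gas phase. The second brings a -48.4 kcal/mol reaction energy in electronic energy between the separate, relaxed molecules of the two sides at M06-2X/def2-TZVP//B3LYP-D3(BJ)/def2-SVP in the gas phase. The third brings a -60.4 kcal/mol reaction energy in electronic energy between the separate, relaxed molecules of the two sides at PBE0-D3(BJ)/def2-SVP//B3LYP-D3(BJ)/def2-SVP in the gas phase.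

Which way, and by how much, does each single-point barrier differ from the one we started with? We take them in the same order.

For the change of basis set, with B3LYP-D3(BJ)/def2-SVP as the reference, B3LYP-D3(BJ)/def2-TZVP//B3LYP-D3(BJ)/def2-SVP gives a barrier, counted from the separated molecules, that is 4.2 kcal/mol higher, in electronic energy in the gas phase. For the second single point, with B3LYP-D3(BJ)/def2-SVP as the reference, M06-2X/def2-TZVP//B3LYP-D3(BJ)/def2-SVP gives a barrier, counted from the separated molecules, that is 6.9 kcal/mol higher, in electronic energy in the gas phase. For the third, with B3LYP-D3(BJ)/def2-SVP as the reference, PBE0-D3(BJ)/def2-SVP//B3LYP-D3(BJ)/def2-SVP moves the barrier, counted from the separated molecules, by no more than 0.8 kcal/mol, in electronic energy in the gas phase: the two values count as about the same.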